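`C[C:1]1=[N:2]C[CH:3](O)N1`

Question: how does the hydrogen H3 travel from C3 to N2 in `C[C:1]1=[N:2]C[CH:3](O)N1`, where does the transition state lie on that path, and how high is the barrier?

The answer starts from the drawn structures. The reactant is a ring of five atoms. C1 carries a methyl group and is drawn with a double bond to N2. N2 is joined through a ring methylene to C3. C3 carries a hydroxyl group, the hydrogen H3 and the second ring nitrogen, which bears a hydrogen of its own and closes the ring back to C1. In the labelled form the step is `C[C:1]1=[N:2]C[CH:3](O)N1>>C[C:1]1=[NH+][C-:3](O)C[NH:2]1`. Two bonds change as drawn: C3-H3 breaks, and N2-H3 forms. The product `C[C:1]1=[NH+][C-:3](O)C[NH:2]1` is drawn with a negative formal charge on C3 and a positive formal charge on the ring nitrogen next to it. C3 and N2 are separated by the methylene carbon, so the reacting atoms together with that carbon close a ring of four atoms in the transition state.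

What would one expect from this alone? The forecaster reasoned that the four-membered arrangement would hold the hydrogen at an acute angle that suits neither bond. It thought that the negative carbon would get no help from its nitrogen and oxygen neighbours (a mistake, since the adjacent positively charged nitrogen does stabilise it), and that the separated charges would go unscreened in the gas phase. The barrier should therefore be very high. The forecaster expected a step that costs much energy, so the transition state should come late. It expected the carbon-hydrogen bond to give way ahead of the nitrogen-hydrogen bond as the hydrogen swings over. The forecaster pictured no resting place on the way, so the path should run in one stage.

Now the path itself. Two conventions are needed: the level is B3LYP-D3(BJ)/def2-SVP in the gas phase and the energies are given in electronic energy, unless something else is named; a barrier is counted from the minimum at the reactant end of the path, and the bond orders are of Wiberg's kind, in the IAO basis.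

The place to look at is where the hydrogen stands between its two partners at the top of the profile: at 49% of the stretch of the path in which the bonds change the electronic energy at B3LYP-D3(BJ)/def2-SVP in the gas phase is 73.5 kcal/mol above the minimum at the reactant end of the path, with N2-H3 at 1.35 Å (bond order 0.48), C3-H3 at 1.65 Å (0.40). On the location of the saddle point, the transition state comes at 49% of the stretch of the path in which the bonds change. On its position, the blind forecast that the transition state would be late does not hold: judged by how far the bond changes have come, the transition state is central.

Which of the two bonds moves ahead of the other? The calculation gives two markers. C3-H3 reaches half of its change at 44% of the stretch of the path in which the bonds change. N2-H3 reaches half of its change at 47% of that stretch. On the sequence, the blind forecast that C3-H3 would change before N2-H3 along the path stays open: the calculation does not settle it.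

Next comes the product end of the stretch, where the question is how the hydrogen sits on nitrogen and what remains of its tie to carbon: at 99% of the stretch of the path in which the bonds change the electronic energy at B3LYP-D3(BJ)/def2-SVP in the gas phase is 59.0 kcal/mol above the minimum at the reactant end of the path, with N2-H3 at 1.08 Å (bond order 0.84), C3-H3 at 2.27 Å (0.07). On the shape of the profile, the blind forecast that the path would run in one stage holds: the path runs in one stage.

That leaves the height. The calculation gives a barrier of 73.5 kcal/mol in electronic energy above the minimum at the reactant end of the path at B3LYP-D3(BJ)/def2-SVP in the gas phase. With the second functional on the same geometries it gives a barrier of 76.1 kcal/mol in electronic energy above the minimum at the reactant end of the path at ωB97M-V/def2-TZVP//B3LYP-D3(BJ)/def2-SVP in the gas phase. On the forecaster's figure, the blind forecast of 70.0 kcal/mol for the barrier in electronic energy above the minimum at the reactant end of the path at B3LYP-D3(BJ)/def2-SVP in the gas phase came out 3.5 kcal/mol too low.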